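What could the forecaster see? It had the structures, the bonds that change, the level and the medium. It had no number from the calculation. I start from the same place.

Here is the step: `C/[C:8](C1OCCO1)=[S+:2]\[O-:6].[CH2:4]=[CH2:3]>>C[C@:8]1(C2OCCO2)[S:2][O:6][CH2:3][CH2:4]1`.

The step drawn here, read from left to right, is a 1,3-dipolar cycloaddition of a sulfine (a thiocarbonyl oxide) to an alkene.

Partner A is `C/[C:8](=[S+:2]\[O-:6])C1OCCO1`, which bears S2, O6 and C8, and partner B is `[CH2:4]=[CH2:3]`, which bears C3 and C4.

I read the drawing. C8 carries a methyl group and a five-membered ring with two oxygens. C8 is double-bonded to S2. S2 carries the formal plus charge. O6 carries the formal minus charge. Two bonds form: C8-C4 and O6-C3. C8-S2 drops to a single bond. C4-C3 drops to a single bond. The product ring has five atoms: C8, S2, O6, C3 and C4.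

Now the forecaster's reasoning. The forecaster reasoned that the methyl and acetal groups would encumber C8. It expected the carbon-carbon bond to be the reluctant one. It pictured O6 as small and nucleophilic. It expected the O6-C3 distance to be short at the transition state, and it expected C8-C4 to stay long.

Then the barrier. The forecaster judged that sulfines would add to simple alkenes at no great speed. It thought the groups on C8 would add cost and give no electronic help. It assumed an entropic penalty for bringing two molecules together. It guessed a barrier figure from those costs.

Then the look of the saddle point. The forecaster reasoned that both new bonds would still be long relative to the product. It concluded that the transition state would be early.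

I turn to the calculation. The optimised saddle point has a single imaginary frequency of 423i cm-1. The path runs in one stage.

Take the carbon-carbon contact. The optimised structure has C8-C4 at 2.18 Å at the transition state. The forecast of 2.45 Å for C8-C4 came out 0.27 Å too long.

Then the oxygen side, where the calculation has O6-C3 at 2.23 Å. On this bond, the forecast of 2.05 Å for O6-C3 came out 0.18 Å too short.

The finished ring has C8-C4 at 1.54 Å at the product end of the path and O6-C3 at 1.42 Å.

I look at the motion across the saddle. C8-C4 makes up 58% of the stretching of the two forming bonds in the imaginary mode, and O6-C3 makes up 42% of the stretching of the two forming bonds in the imaginary mode.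

How far have the bonds come? For that, by bond order is meant the Wiberg bond order in the IAO basis, by charge the IAO charge, at B3LYP-D3(BJ)/def2-SVP. In the saddle structure I read a C8-C4 bond order of 0.40 at the transition state and an O6-C3 bond order of 0.32. The bonds of the partners show a C8-S2 bond order of 1.25, a C4-C3 bond order of 1.56 and an S2-O6 bond order of 1.15.

I convert the new bonds into progress. C8-C4 has covered 40% of the way to its product bond order, and O6-C3 has covered 33% of the way to its product bond order. The two forming bonds have made 37% of their change in bond order on average. The calculation adds a synchronicity of 0.90 at the transition state.

Where does the saddle point stand on the path? The blind forecast that the transition state would be early holds: the saddle point is early.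

Now the energies. Unless something else is named, an energy here is a free energy (low modes after Grimme, 1 atm) at ωB97M-V/def2-TZVP on geometries from B3LYP-D3(BJ)/def2-SVP in the gas phase, and a barrier is counted from the separated molecules.

Which orbital pair comes into play? The gap from the HOMO of partner A to the LUMO of partner B at B3LYP-D3(BJ)/def2-SVP, 6.8 eV, is larger than the gap from the HOMO of partner B to the LUMO of partner A at B3LYP-D3(BJ)/def2-SVP, 5.5 eV.

Each partner pays to reach the saddle geometry. The electronic distortion energy of partner A at B3LYP-D3(BJ)/def2-SVP in the gas phase, 17.9 kcal/mol, is larger than that of partner B, 6.2 kcal/mol.

The pair also gets something back once the two meet. The 17.9 kcal/mol of electronic energy to distort partner A, the 6.2 kcal/mol of electronic energy to distort partner B and the electronic interaction energy of -11.1 kcal/mol between them add up to the barrier of 13.0 kcal/mol in electronic energy above the separated molecules at B3LYP-D3(BJ)/def2-SVP in the gas phase.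

The drawn step as a whole has a reaction energy in free energy (low modes after Grimme, 1 atm) between the separate, relaxed molecules of the two sides at ωB97M-V/def2-TZVP//B3LYP-D3(BJ)/def2-SVP in the gas phase that comes to -18.6 kcal/mol.

Last, the climb in free energy. The calculation arrives at a 37.4 kcal/mol barrier in free energy (low modes after Grimme, 1 atm) above the separated molecules at ωB97M-V/def2-TZVP//B3LYP-D3(BJ)/def2-SVP in the gas phase. The blind forecast of 28.0 kcal/mol for the barrier in free energy (low modes after Grimme, 1 atm) above the separated molecules at ωB97M-V/def2-TZVP//B3LYP-D3(BJ)/def2-SVP in the gas phase came out 9.4 kcal/mol too low.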